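How can one saddle point have several barriers, and which of them is the barrier of this step?

Let us begin with the drawing: `O=C(C(F)(F)F)[C:8]#[N+:6][S-:7].CO[C@H](C)[CH:1]=[O:2]>>CO[C@H](C)[C@@H:1]1[S:7][N:6]=[C:8](C(=O)C(F)(F)F)[O:2]1`. On the left, C8 carries a carbonyl group that bears a trifluoromethyl group. C8 is joined to N6, which holds the formal plus charge, and S7 stands at the end of the chain with the formal minus charge. In the second molecule, C1 is the aldehyde carbon, with O2 doubly bonded to it and a hydrogen on it. Next to C1 stands a stereocentre bearing a methoxy group and a methyl group. C8-O2 forms, and S7-C1 forms. O2-C1 drops to a single bond, and C8-N6 drops from a triple to a double bond. The product carries a five-membered ring. The step drawn here, read from left to right, is a 1,3-dipolar cycloaddition of a nitrile sulfide to a carbonyl group.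

Two questions are open. How high is the saddle point, and how does that height depend on the kind of energy and on the place where the count starts?

To have common ground, what follows is electronic energy at ωB97M-V/def2-TZVP on geometries from B3LYP-D3(BJ)/def2-SVP in the gas phase wherever nothing else is named, with each barrier counted from the separated molecules. On that footing the calculation gives a barrier of 3.5 kcal/mol in electronic energy above the separated molecules at ωB97M-V/def2-TZVP//B3LYP-D3(BJ)/def2-SVP in the gas phase. Zero-point energy comes in next, with a barrier of 4.7 kcal/mol in electronic energy with zero-point energy above the separated molecules at ωB97M-V/def2-TZVP//B3LYP-D3(BJ)/def2-SVP in the gas phase. As enthalpy, the step has a barrier of 4.1 kcal/mol in enthalpy above the separated molecules at ωB97M-V/def2-TZVP//B3LYP-D3(BJ)/def2-SVP in the gas phase. Free energy brings a barrier of 18.5 kcal/mol in free energy (harmonic, 1 atm) above the separated molecules at ωB97M-V/def2-TZVP//B3LYP-D3(BJ)/def2-SVP in the gas phase.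

Low modes after Grimme means that each vibration's entropy lies between that of a harmonic oscillator and that of a free rotor, the softer the vibration the closer to the rotor, while zero-point energy and enthalpy stay harmonic. With that treatment the step has a barrier of 19.2 kcal/mol in free energy (low modes after Grimme, 1 atm) above the separated molecules at ωB97M-V/def2-TZVP//B3LYP-D3(BJ)/def2-SVP in the gas phase.

The standard state is the next choice. Changing it gives a barrier of 16.7 kcal/mol in free energy (harmonic, 1 M) above the separated molecules at ωB97M-V/def2-TZVP//B3LYP-D3(BJ)/def2-SVP in the gas phase. The same change with the Grimme treatment gives a barrier of 17.3 kcal/mol in free energy (low modes after Grimme, 1 M) above the separated molecules at ωB97M-V/def2-TZVP//B3LYP-D3(BJ)/def2-SVP in the gas phase.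

The count can also start from a second place. From there the step has a barrier of 13.2 kcal/mol in free energy (low modes after Grimme, 1 M) above the complex of the two partners at ωB97M-V/def2-TZVP//B3LYP-D3(BJ)/def2-SVP in the gas phase. The bare electronic count from the same place gives a barrier of 11.3 kcal/mol in electronic energy above the complex of the two partners at ωB97M-V/def2-TZVP//B3LYP-D3(BJ)/def2-SVP in the gas phase.

How far apart do the two zeros lie? Counted from the complex of the two partners the barrier in electronic energy at B3LYP-D3(BJ)/def2-SVP in the gas phase is 9.8 kcal/mol higher than counted from the separated molecules. Keep basis-set superposition in mind: with a double-zeta basis, partners that sit close use each other's basis functions, so the complex and the saddle point both come out a few kcal/mol too low relative to the separated molecules.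

Now, where does the step lead? The path has a reaction energy in electronic energy between the minima at the two ends of the path at B3LYP-D3(BJ)/def2-SVP in the gas phase that comes to -26.3 kcal/mol. The path also has a reaction energy in electronic energy between the minima at the two ends of the path at ωB97M-V/def2-TZVP//B3LYP-D3(BJ)/def2-SVP in the gas phase that comes to -37.8 kcal/mol.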